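In `COC(=O)C[S:1][O:3][CH2:7][C:2]#[CH:5]>>COC(=O)C[S@@:1]([CH:5]=[C:2]=[CH2:7])=[O:3]`, the bond to be made is C5-S1 and the bond to be broken is C7-O3. The step drawn here, read from left to right, is a [2,3]-sigmatropic rearrangement of a propargylic sulfenate to an allenyl sulfoxide. The reactant, `[CH:5]#[C:2][CH2:7][O:3][S:1]CC(=O)OC`, is an open chain in which S1 has two single bonds, one to O3 and one to a methylene carbon that carries the methyl ester group. O3 links S1 to C7, a methylene carbon with two hydrogens, and C7 is bonded to C2 of the alkyne. C2 is joined by a triple bond to C5, the terminal alkyne carbon, which bears one hydrogen. The product, `[CH2:7]=[C:2]=[CH:5][S@@:1](=[O:3])CC(=O)OC`, is an isomer of the reactant and a sulfoxide. S1 has three neighbours in it, namely O3, C5 and the methylene carbon of the ester side, and the drawing gives S1 a defined configuration. O3 is bonded to S1 alone, and O3-S1 rises to a double bond. C2-C7 rises to a double bond as well. C5-C2, a triple bond in the reactant, is a double bond in the product. C2 is the central carbon of the allene, C7 is its methylene end, and C5 is its other end, bearing one hydrogen and S1. The comparison is of electronic energies in the gas phase; each reaction energy is taken between the reactant and the product, each at its lowest located minimum; the geometries come from B3LYP-D3(BJ)/def2-SVP and stay the same at both levels. The reaction energy of this step is 3.6 kcal/mol at B3LYP-D3(BJ)/def2-SVP, -5.2 kcal/mol at ωB97M-V/def2-TZVP: the reaction energy shifts by -8.8 kcal/mol; so the reaction energy changes sign with the level. In this class, with 89 steps counted, shifts run from -9.2 kcal/mol to -6.7 kcal/mol in eight cases of ten, with a median of -7.8 kcal/mol; this step is among those counted and lies inside that span. For a further step of this class, take 7.8 kcal/mol off its reaction energy at B3LYP-D3(BJ)/def2-SVP to estimate the one at ωB97M-V/def2-TZVP, with a margin of 1.4 kcal/mol (how far that span reaches from its median); such a margin covers the move from one level to the other and says nothing of the error left at the second. For this step the rule yields 3.6 kcal/mol less 7.8 kcal/mol, that is -4.2 kcal/mol, where ωB97M-V/def2-TZVP gives -5.2 kcal/mol; the two values lie 1.0 kcal/mol apart, inside the margin.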